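How much does the barrier of this step depend on the method of calculation, and what should I allow for on a next step of its kind? Let us start with what sits at the reacting atoms in `[CH:1]#[N+:4][CH2-:5].c1ccc(C[CH:2]=[CH2:6])cc1>>c1ccc(C[C@@H:2]2[CH2:5][N:4]=[CH:1][CH2:6]2)cc1`. In `[CH:1]#[N+:4][CH2-:5]`, C1 bears one hydrogen and a triple bond to N4, N4 carries the formal positive charge, and C5 is a methylene end with the formal negative charge. In `[CH2:6]=[CH:2]Cc1ccccc1`, C6 is the methylene end of a terminal alkene, and C2 bears one hydrogen and a benzyl group. As drawn, from left to right, this step is a 1,3-dipolar cycloaddition of a nitrile ylide to an alkene. Two bonds form: C1-C6 joins the hydrogen-bearing end of the ylide to the methylene end of the alkene, and C5-C2 joins the methylene end of the ylide to the benzyl-bearing alkene carbon. C6-C2 drops to a single bond. The product `[CH:1]1=[N:4][CH2:5][C@@H:2](Cc2ccccc2)[CH2:6]1` holds a new five-membered ring with a carbon-nitrogen double bond at N4: C1 now bears C6 and its hydrogen, C5 and C6 are ring methylene groups, and C2 is a stereocentre with the benzyl group and one hydrogen. Geometries from B3LYP-D3(BJ)/def2-SVP; on them electronic energies in the gas phase, barriers from the separated molecules. Between M06-2X/def2-TZVP and ωB97M-V/def2-TZVP this step's barrier moves by -0.2 kcal/mol: from 8.9 kcal/mol to 8.7 kcal/mol. In its class the 250 steps computed alike have a median move of -0.2 kcal/mol; eight of ten of those steps lie between -0.5 kcal/mol and +0.1 kcal/mol: this step lies inside that span. The class's median move, -0.2 kcal/mol, is slight, and the allowance is what counts; the ωB97M-V/def2-TZVP barrier of a next step computed alike is estimated from its M06-2X/def2-TZVP barrier by adding the class's median, and 0.3 kcal/mol is the allowance: the sum lay that near in eight of ten or more of the steps counted. With nothing added this step's barriers at M06-2X/def2-TZVP and at ωB97M-V/def2-TZVP lie 0.2 kcal/mol apart; the class's median added gives a sum of 8.7 kcal/mol, 0.0 kcal/mol away: within the allowance. This step belongs to the 250 steps counted.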